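`[H]/[N:5]=[CH:2]/[C:7](O)=C(\N)O>>[H]/[O+]=C(/N)[C@:7]1(O)[NH:5][CH-:2]1` is the first reaction, and three of its atoms carry labels. N5 is the nitrogen of an imine group and bears one hydrogen. C2 is the carbon of the same imine group: it is doubly bonded to N5, bears one hydrogen, and is singly bonded to C7. C7 is one end of a carbon-carbon double bond and bears a hydroxyl group. The unlabelled carbon at the other end of that double bond bears an amino group and a second hydroxyl group. The reactant `[H]/[N:5]=[CH:2]/[C:7](O)=C(\N)O` is an open chain in which one single bond lies between its double bonds, and every atom of it is drawn neutral.

`C/[N:11]=[CH:4]\N.C[N:1](C)[CH3:9]>>C[N:11]([CH:4](N)[N:1](C)C)[CH3:9]` is the second reaction, and four of its atoms carry labels. N11 is the doubly bonded nitrogen of the amidine `C/[N:11]=[CH:4]\N`: it bears a methyl group and is doubly bonded to C4. C4 bears one hydrogen and an amino group. N1 is the nitrogen of trimethylamine, `C[N:1](C)[CH3:9]`, and C9 is the carbon of one of its three methyl groups.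

The ring closure comes next. The bond C7-N5 forms. The bond C2-N5 drops to a single bond. The product `[H]/[O+]=C(/N)[C@:7]1(O)[NH:5][CH-:2]1` contains a three-membered ring made of C7, N5 and C2. In this ring N5 keeps its hydrogen, C7 keeps its hydroxyl group, and C2 keeps its hydrogen and is drawn with a negative formal charge. The former double bond from C7 to the unlabelled carbon is drawn single in the product. That carbon is now doubly bonded to its oxygen, which keeps its hydrogen and carries the positive formal charge. What is new at the end is a ring, a stereocentre at C7, and a pair of opposite formal charges in one molecule. At the transition state of the ring closure the reacting atoms form a ring of three atoms.

In the reaction of the amidine with trimethylamine, N1-C4 forms and C9-N11 forms, while C9-N1 breaks and C4-N11 drops to a single bond. Two bonds form and one breaks. The methyl group of C9 passes from N1 to N11, and N1 with its two remaining methyl groups becomes attached to C4. The product `C[N:11]([CH:4](N)[N:1](C)C)[CH3:9]` is one open-chain molecule, neutral as drawn: C4 bears a hydrogen, the amino group, and two dimethylamino groups, one centred on N1 and one on N11. At the transition state of the methyl transfer the reacting atoms N1, C4, N11 and C9 form a ring of four atoms.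

Read side by side, the two drawings share several features. Each reaction starts from a carbon-nitrogen double bond that is drawn single at the end, and in each the nitrogen of that double bond acquires a new bond to carbon. They also differ in many respects. The first reaction makes a ring and leaves formal charges where there were none; the second makes an open chain and leaves every atom neutral. The first reaction breaks no bond as drawn; the second breaks a nitrogen-carbon bond and moves a methyl group. The first reaction contains oxygen, the second contains none. The drawings themselves give connectivity and formal charge, and they are silent on energy. On the count of molecules and on the part of hydrogen, the second reaction starts from two molecules, the first reaction from one; in neither is a hydrogen among the atoms whose bonds form or break.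

How high is the barrier of the ring closure, how high that of the methyl transfer, and what does each kind of energy do to the two? All barriers here stand at ωB97M-V/def2-TZVP on geometries from B3LYP-D3(BJ)/def2-SVP in the gas phase; the first reaction's barriers are counted from the minimum at the reactant end of the path, the second's from the separated molecules. A frequency calculation at B3LYP-D3(BJ)/def2-SVP gives the zero-point and thermal terms; the temperature is 298.15 K. The first reaction's barrier in kcal/mol: electronic energy 83.5; with zero-point energy 81.2; enthalpy 81.1; free energy (harmonic, 1 atm) 81.2; free energy (low modes after Grimme, 1 M) 81.3. The second reaction's barrier in kcal/mol: electronic energy 78.9; with zero-point energy 78.7; enthalpy 78.2; free energy (harmonic, 1 atm) 90.2; free energy (low modes after Grimme, 1 M) 88.6. From 1 atm to 1 M: the second reaction's free-energy barrier, in which two molecules become one saddle point, falls by 1.9 kcal/mol at 298.15 K (RT ln 24.46); the first reaction's, in which one species goes in, stays as it is. The low modes' treatment after Grimme moves the first reaction's barrier by +0.1 and the second's by +0.3 kcal/mol in the last step, apart from the standard state.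

For the methyl transfer between two molecules and the ring closure within one, going from enthalpy to free energy (harmonic, 1 atm) moves the second reaction's barrier by +12.0 and the first reaction's by +0.1 kcal/mol: the second reaction's step is the higher by 11.9 kcal/mol. For the one molecule that stays one while C7-N5 forms, the first reaction's step from enthalpy to free energy (harmonic, 1 atm), +0.1 kcal/mol, by its parts: 0.0 from translation, +0.1 from rotation, 0.0 kcal/mol from vibrations. For the two molecules that become one structure while N1-C4 forms, the second reaction's step from enthalpy to free energy (harmonic, 1 atm), +12.0 kcal/mol, by its parts: +10.8 from translation, +5.2 from rotation, -4.0 kcal/mol from vibrations. With amidine and amine meeting on one side and a lone chain on the other, translation and rotation, the motion of whole molecules, move the second reaction's barrier by +16.0 and the first reaction's by +0.1 kcal/mol: in the second reaction the vibrations give back a part of what the lost motion costs. As in 100 of 100 pairs of this kind, the reaction from two molecules has the higher step from enthalpy to free energy. Where two molecules must meet, the saddle point has less freedom of motion than the separate molecules; the entropy lost, times the temperature, adds to the free-energy barrier. For the ring closure and for the methyl transfer alike, the step that moves the barrier most is the step from electronic energy to electronic energy with zero-point energy in the first reaction (-2.3 kcal/mol) and the step from enthalpy to free energy (harmonic, 1 atm) in the second (+12.0 kcal/mol). Between the ring closure and the methyl transfer, in electronic energy the first reaction's barrier is the higher by 4.6 kcal/mol; in free energy (low modes after Grimme, 1 M) the second reaction's is, by 7.3 kcal/mol: the order has turned round.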